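The bonds to make and break, labelled on the drawn reaction: `O=C[C:6](CCC/[CH:1]=[CH:7]/[CH:8]=[CH2:3])=[CH2:4]>>O=C[C@@:6]12CCC[C@@H:1]1[CH:7]=[CH:8][CH2:3][CH2:4]2`. As drawn, from left to right, this step is an intramolecular Diels-Alder reaction.

New on the product side are C3-C4 and C1-C6. No bond between two atoms is lost outright: C4-C6, C3-C8 and C7-C1 each drops to a single bond, and C8-C7 rises to a double bond.

The reactant, `[CH2:3]=[CH:8]/[CH:7]=[CH:1]/CCC[C:6](=[CH2:4])C=O`, is a single open chain with an aldehyde group. Its diene runs from C1 through C7 and C8 to C3, and C3 is a methylene end. The partner double bond joins C6 to C4, and C4 is a methylene end as well. C6 carries the aldehyde group directly, and a tether of three methylene groups links C6 to C1. C1 carries one hydrogen beside that tether.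

The product, `O=C[C@:6]12[CH2:4][CH2:3][CH:8]=[CH:7][C@H:1]1CCC2`, is a bicyclic aldehyde. Its five-membered ring is made of C1, C6 and the three tether carbons. Its six-membered ring is made of C1, C7, C8, C3, C4 and C6. The two rings share C1-C6. C6 bears the aldehyde group and C1 bears its hydrogen, and these two atoms are the ring-fusion carbons.

All energies are electronic energies in the gas phase; each reaction energy is taken between the reactant and the product, each at its lowest located minimum; both levels are run on one set of geometries, from B3LYP-D3(BJ)/def2-SVP. From B3LYP-D3(BJ)/def2-SVP to B3LYP-D3(BJ)/def2-TZVP this step's reaction energy goes from -31.3 kcal/mol to -25.1 kcal/mol; the shift is +6.2 kcal/mol. For this class (360 counted steps), the median shift is +6.1 kcal/mol, with eight of ten between +5.0 kcal/mol and +7.9 kcal/mol; among those counted, this step lies inside that span. With a further step of this class in hand, the reaction energy at B3LYP-D3(BJ)/def2-TZVP is estimated as the one at B3LYP-D3(BJ)/def2-SVP plus 6.1 kcal/mol, allowing 1.8 kcal/mol (how far that span reaches from its median); the margin tells how well the one level can stand in for the other in this class, not how accurate either is. This step by the rule: -31.3 kcal/mol plus 6.1 kcal/mol comes to -25.2 kcal/mol, against -25.1 kcal/mol at B3LYP-D3(BJ)/def2-TZVP, 0.1 kcal/mol away, inside the margin. On the same geometries the more reliable ωB97M-V/def2-TZVP gives this step a reaction energy of -35.4 kcal/mol.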